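`O=[N+]([O-])/[CH:2]=[CH:6]/[CH:3]=[CH2:1].C1CC1[CH:8]=[O:7]`

Ring to keep in view: C2, C6, C3, C1, O7 and C8, six atoms, and every bond change of this step sits in it. The approach on this path is exo. Four of those atoms come from the diene and two from the aldehyde.

Diene: `O=[N+]([O-])/[CH:2]=[CH:6]/[CH:3]=[CH2:1]`. An open chain of four carbons, with double bonds drawn at C2-C6 and C3-C1 and a single bond at C6-C3. C2 carries the nitro group and one hydrogen. C6 and C3 carry one hydrogen each, and C1 is the bare methylene end. The nitro group and the rest of the chain are drawn trans across C2-C6.

Aldehyde: `C1CC1[CH:8]=[O:7]`. C8 is the carbonyl carbon, double-bonded to O7, and it holds one hydrogen and a cyclopropyl group. That group is a three-membered carbon ring, attached directly to a reacting atom.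

What happens at these atoms: C2-C8 forms, joining the nitro-bearing end of the diene to the aldehyde carbon, and C1-O7 forms, joining the methylene end to the aldehyde oxygen. C2-C6 and C3-C1 each drop to a single bond, C6-C3 rises to a double bond, and C8-O7 drops to a single bond. Nothing in the drawing breaks outright.

Product: `O=[N+]([O-])[C@@H:2]1[CH:6]=[CH:3][CH2:1][O:7][C@H:8]1C1CC1`. A six-membered ring of five carbons and one oxygen. Going round from O7: the methylene carbon C1, then the alkene carbons C3 and C6, then C2 with the nitro group, then C8 with the cyclopropyl group, which is bonded back to O7. The nitro and cyclopropyl groups end up on neighbouring ring atoms, the cyclopropane ring is intact, and C2 and C8 are both drawn as stereocentres.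

36 reactions that we have computed ourselves make up a card of this reaction's class: each, as drawn, a hetero-Diels-Alder reaction of a diene with a heterodienophile, each with a path that joins its two ends; all of them are computed here along the path that takes the exo approach, and pair butadiene or a 1-substituted open-chain diene with an aliphatic aldehyde. A barrier counts from the separated molecules; all energies are electronic, at ωB97M-V/def2-TZVP//B3LYP-D3(BJ)/def2-SVP in the gas phase. Eight of ten barriers of the card lie between 21.1 kcal/mol and 30.8 kcal/mol; the median is 27.4 kcal/mol. Tried on its own members, each left out in turn, the median of the others misses the calculated barrier by 2.8 kcal/mol on the mean; 50% of these estimates lie within two kcal/mol. Made without this reaction, the estimate is 27.5 kcal/mol. Its calculated barrier is 25.2 kcal/mol. That lies inside the span of the card's middle eight tenths. The estimate is 2.3 kcal/mol too high; this miss is about as large as the card's mean error, 2.8 kcal/mol. At the saddle point, for C2-C8 the card's middle eight tenths run from 2.00 Å to 2.19 Å, the card's estimate is 2.08 Å, the calculated length 2.18 Å; for C1-O7 the card's middle eight tenths run from 1.87 Å to 2.05 Å, the card's estimate is 1.99 Å, the calculated length 1.89 Å. The saddle point is central, judged by how far the bond changes have come.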